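Let us put the step on the board and read it slowly: `C/[N+:1]([O-:2])=[CH:3]/c1cccc(C#N)c1.C[C:4]#[C:7]C(F)F>>C[N:1]1[O:2][C:7](C(F)F)=[C:4](C)[C@H:3]1c1cccc(C#N)c1`. On the left we have two partners. In the first, N1 carries a methyl group and a positive formal charge, and O2, bonded to it, carries a negative formal charge. C3 is double-bonded to N1 and holds one hydrogen and a benzene ring, with a cyano group in the meta position of that ring. The second partner is a short alkyne: C4 bears a methyl group, and C7 bears a difluoromethyl group. As drawn, from left to right, this step is a 1,3-dipolar cycloaddition of a nitrone to an alkyne.

Now we mark what the drawing demands. Two bonds form, C3-C4 and O2-C7. C3-N1 drops to a single bond. In the drawn product, C4 and C7 share a double bond. That product holds a ring of five atoms.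

So we have two open questions on the board. How high is the saddle point on the way to that ring? And how far does that one number move when the geometries stay put and the level alone changes?

We begin by fixing our terms: the level is ωB97M-V/def2-TZVP//B3LYP-D3(BJ)/def2-SVP in the gas phase, the energies are given in electronic energy and a barrier is counted from the complex of the two partners, unless something else is named. For this step the calculation finds a barrier of 22.4 kcal/mol above the complex of the two partners, in electronic energy at ωB97M-V/def2-TZVP//B3LYP-D3(BJ)/def2-SVP in the gas phase.

Let us keep these structures exactly as they are and ask the question again. On the geometries optimised at B3LYP-D3(BJ)/def2-SVP, the saddle point's and those of the minima on both sides, the barrier in electronic energy above the complex of the two partners in the gas phase comes to 21.6 kcal/mol at B3LYP-D3(BJ)/def2-SVP, 22.7 kcal/mol at B3LYP/6-31G(d), 21.4 kcal/mol at M06-2X/6-31G(d), 20.9 kcal/mol at PBE0-D3(BJ)/def2-TZVP and 22.4 kcal/mol at ωB97M-V/def2-TZVP.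

We can now take the shifts one at a time, each against the level of the geometries. In electronic energy in the gas phase, the change from B3LYP-D3(BJ)/def2-SVP to B3LYP/6-31G(d)//B3LYP-D3(BJ)/def2-SVP raises the barrier, counted from the complex of the two partners, by 1.1 kcal/mol. Next on the board, in electronic energy in the gas phase, the change from B3LYP-D3(BJ)/def2-SVP to M06-2X/6-31G(d)//B3LYP-D3(BJ)/def2-SVP moves the barrier, counted from the complex of the two partners, by 0.2 kcal/mol: the two values count as about the same. Our last entry is this: in electronic energy in the gas phase, the change from B3LYP-D3(BJ)/def2-SVP to PBE0-D3(BJ)/def2-TZVP//B3LYP-D3(BJ)/def2-SVP moves the barrier, counted from the complex of the two partners, by 0.7 kcal/mol: the two values count as about the same.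

Where does the step lead? The step has a reaction energy that comes to -38.3 kcal/mol between the minima at the two ends of the path, in electronic energy at ωB97M-V/def2-TZVP//B3LYP-D3(BJ)/def2-SVP in the gas phase. The path also shows a reaction energy that comes to -31.9 kcal/mol between the minima at the two ends of the path, in electronic energy at B3LYP-D3(BJ)/def2-SVP in the gas phase.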